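Start with what sits on the reacting carbons. The diene `CC[c:6]1[cH:9][cH:7][cH:1]o1` is a five-membered ring with one oxygen; C6 carries an ethyl group and is bonded to that oxygen, while C1, on the other side of the oxygen, carries only hydrogen. The partner `[CH2:2]=[C:3](Br)C=O` has a methylene end, C2, and next to it C3, which bears both a bromine and the formyl group. In the product `CC[C@@:6]12[CH:9]=[CH:7][C@@H:1]([CH2:2][C@:3]1(Br)C=O)O2` the C6-C3 bond forms and the C1-C2 bond forms. C9-C7 rises to a double bond and C3-C2 drops to a single bond, and the oxygen stays as a bridge. The reacting atoms form a ring of six atoms at the transition state, in the exo arrangement, with the formyl group s-cis to the C3-C2 double bond.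

From the structures alone, the forecaster reasoned that the ethyl group and the two groups on C3 make a well-suited electronic pair. It reasoned that the barrier should still be pushed up by the furan giving away the stabilisation of its ring. The forecaster argued that joining C6 to C3 creates two neighbouring carbons without hydrogen, and that this should add a further cost. For the reaction energy, the forecaster thought that trading two pi bonds for two sigma bonds should release energy, but that the same two penalties and the bridged frame would take back a share of it.

Now to the numbers, and first the convention: barriers are counted from the separated molecules; unless something else is named they are given in electronic energy, in the gas phase, at ωB97M-V/def2-TZVP//B3LYP-D3(BJ)/def2-SVP. For this saddle point the calculation finds a barrier in electronic energy above the separated molecules at ωB97M-V/def2-TZVP//B3LYP-D3(BJ)/def2-SVP in the gas phase that comes to 14.7 kcal/mol. The blind forecast of 19.0 kcal/mol for the barrier in electronic energy above the separated molecules at ωB97M-V/def2-TZVP//B3LYP-D3(BJ)/def2-SVP in the gas phase lies 4.3 kcal/mol over the calculated value. Across the whole step the computed result is a reaction energy of -14.8 kcal/mol in electronic energy between the separate, relaxed molecules of the two sides at ωB97M-V/def2-TZVP//B3LYP-D3(BJ)/def2-SVP in the gas phase. On that quantity, the blind forecast of -13.0 kcal/mol for the reaction energy in electronic energy between the separate, relaxed molecules of the two sides at ωB97M-V/def2-TZVP//B3LYP-D3(BJ)/def2-SVP in the gas phase lies 1.8 kcal/mol over the calculated value and counts as a hit.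

The same saddle point can be quoted from another starting point. The two molecules form a complex on the way to reaction, and from there the climb comes out as a barrier in electronic energy above the complex of the two partners at ωB97M-V/def2-TZVP//B3LYP-D3(BJ)/def2-SVP in the gas phase that comes to 20.1 kcal/mol.

What remains is the level of theory. Keeping the structures of the saddle point and of the minima on both sides as B3LYP-D3(BJ)/def2-SVP gave them, the barrier in electronic energy above the separated molecules in the gas phase is 7.5 kcal/mol at B3LYP-D3(BJ)/def2-SVP, 11.1 kcal/mol at B3LYP-D3(BJ)/def2-TZVP, 14.3 kcal/mol at M06-2X/def2-TZVP, 7.8 kcal/mol at PBE0-D3(BJ)/def2-TZVP and 14.7 kcal/mol at ωB97M-V/def2-TZVP. Against the level that supplied the geometries, each shift can be stated separately. In electronic energy in the gas phase, the change from B3LYP-D3(BJ)/def2-SVP to B3LYP-D3(BJ)/def2-TZVP//B3LYP-D3(BJ)/def2-SVP raises the barrier, counted from the separated molecules, by 3.6 kcal/mol. In electronic energy in the gas phase, the change from B3LYP-D3(BJ)/def2-SVP to M06-2X/def2-TZVP//B3LYP-D3(BJ)/def2-SVP raises the barrier, counted from the separated molecules, by 6.8 kcal/mol. In electronic energy in the gas phase, the change from B3LYP-D3(BJ)/def2-SVP to PBE0-D3(BJ)/def2-TZVP//B3LYP-D3(BJ)/def2-SVP moves the barrier, counted from the separated molecules, by 0.3 kcal/mol, which counts as about the same.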